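Start with what sits on the reacting atoms. In the sulfine `C[C:3](C)=[S+:9][O-:4]`, C3 carries two methyl groups and is double-bonded to S9, and S9 carries O4. In the alkyne `C[C:8]#[C:5]c1cccc(Cl)c1`, the triple bond joins C8, which bears a methyl group, to C5, which bears the chlorophenyl ring. The two ends of the sulfine can meet the two ends of the alkyne in two ways. On path 1, C3 bonds to C8 and O4 bonds to C5, giving `C[C:8]1=[C:5](c2cccc(Cl)c2)[O:4][S:9][C:3]1(C)C`. On path 2, C3 bonds to C5 and O4 bonds to C8, giving `C[C:8]1=[C:5](c2cccc(Cl)c2)[C:3](C)(C)[S:9][O:4]1`. Each path forms two new bonds and closes a ring of five atoms holding C3, S9, O4, C5 and C8. In both products C3-S9 has dropped to a single bond, and the old triple bond is a double bond.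

The forecaster reasoned, probably mistakenly, that C3 would be the nucleophilic end of the dipole, which in a sulfine is usually the oxygen. It reasoned that the aryl ring would polarize the triple bond so that C8 would bond most readily to such a partner. The forecaster thought that charge developing at C5 would be stabilized by the ring. The forecaster judged that pressing the two methyl groups of C3 against the aryl-bearing carbon would be worse than pressing them against the methyl-bearing carbon. The forecaster expected that path 1 would have the lower barrier and that a definite gap would separate the two paths.

Barriers are counted from the separated molecules; unless something else is named they are given in electronic energy, in the gas phase, at ωB97M-V/def2-TZVP//B3LYP-D3(BJ)/def2-SVP. The blind forecast that path 1 would have the lower barrier does not hold: the barrier in electronic energy above the separated molecules at ωB97M-V/def2-TZVP//B3LYP-D3(BJ)/def2-SVP in the gas phase on path 1, 26.3 kcal/mol, is higher than that on path 2, 22.5 kcal/mol. On the size of the gap, the blind forecast of 3.0 kcal/mol for the gap by which path 1 would lie below the other, both barriers taken in electronic energy above the separated molecules at ωB97M-V/def2-TZVP//B3LYP-D3(BJ)/def2-SVP in the gas phase, came out 6.8 kcal/mol too large.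

Now for the geometry of each crossing point, where the reacting atoms form a ring of five atoms. By bond order is meant the Wiberg bond order in the IAO basis, by charge the IAO charge, at B3LYP-D3(BJ)/def2-SVP. The optimised structure on path 1 has C3-C8 at 2.16 Å and O4-C5 at 2.28 Å at the transition state of path 1. C3-C8 is further along than O4-C5 at the transition state of path 1. The other orientation comes to C3-C5 at 2.39 Å and O4-C8 at 1.98 Å at the transition state of path 2. For the position of these saddle points along the reaction, the transition state is early in both paths.

Setting the two paths side by side, path 2 is favoured over path 1, of the paths computed, and the barrier in electronic energy above the separated molecules at ωB97M-V/def2-TZVP//B3LYP-D3(BJ)/def2-SVP in the gas phase of path 1 lies 3.8 kcal/mol above that of path 2.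

What do the atoms carry at these two saddle points? Begin with the carbon of the sulfine: the charge on C3 at the transition state of path 2, -0.08 e, and that at the transition state of path 1, -0.10 e, are about the same. At its oxygen, the charge on O4 at the transition state of path 1, -0.72 e, is more negative than that at the transition state of path 2, -0.68 e. On the alkyne carbons, path 1 shows C5 with a charge of 0.02 e at the transition state of path 1 and C8 with a charge of -0.07 e. For the same pair of atoms, path 2 has C5 with a charge of -0.13 e at the transition state of path 2 and C8 with a charge of 0.08 e.

Turning to the finished rings, the reaction energy in electronic energy between the separate, relaxed molecules of the two sides at ωB97M-V/def2-TZVP//B3LYP-D3(BJ)/def2-SVP in the gas phase on path 1, -45.0 kcal/mol, is higher than that on path 2, -47.1 kcal/mol. A second pair of barriers stands beside the first: the barrier in electronic energy above the separated molecules at B3LYP-D3(BJ)/def2-SVP in the gas phase on path 2, 12.3 kcal/mol, is lower than that on path 1, 16.4 kcal/mol.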